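Which bonds break in `O=C(C(F)(F)F)[C@@H:8]1[CH2:7][C:2](=O)[O:1]1>>O=[C:2]=[O:1].O=C(C(F)(F)F)[CH:8]=[CH2:7]`, and what does the calculation give for the barrier of this step?

As drawn, from left to right, this step is a loss of carbon dioxide from a beta-lactone ([2+2] cycloreversion to an alkene).

Two bonds have to be broken, C7-C2 and C8-O1, and no bond forms between atoms that were unbonded in the reactant. Both broken bonds belong to the four-membered ring of `O=[C:2]1[CH2:7][C@@H:8](C(=O)C(F)(F)F)[O:1]1`, in which O1 is joined to C2 and C8, and C7 is joined to C2 and C8. C2 is the carbonyl carbon of the lactone and bears a second oxygen outside the ring. C7 is a methylene group. C8 bears one hydrogen and a trifluoroacetyl group, and it is the one stereocentre of the reactant. On the product side, C7-C8 rises to a double bond, and O1-C2 rises to a double bond. The atoms O1 and C2, with the carbonyl oxygen on C2, make up carbon dioxide, `O=C=O`. The atoms C7 and C8 end up in the ketone `[CH2:7]=[CH:8]C(=O)C(F)(F)F`, where C8 is an alkene carbon and the stereocentre is gone.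

One level serves throughout, B3LYP-D3(BJ)/def2-SVP, and the energies are electronic; the zero of every barrier is the reactant at its lowest located minimum; a solvent model enters by single points alone, on the geometries optimised in the gas phase.

The barrier of this step is 39.3 kcal/mol in the gas phase, 40.2 kcal/mol in a conductor-like polarizable continuum model of acetonitrile: the change of medium shifts the barrier by +0.9 kcal/mol.

Among the steps counted for the class, 172 in all, the median of the shifts is -4.1 kcal/mol, and -6.8 kcal/mol to -0.6 kcal/mol is the span of eight in ten; this step, itself counted, lies above that span.

As for a further step of this class, the barrier in the conductor-like model of acetonitrile is estimated as the one in the gas phase less 4.1 kcal/mol; the margin on that is 3.5 kcal/mol, the span's greatest distance from the median; the margin takes up the spread of the shift: how near a continuum model comes to a real solvent is another matter; the margin of this class is larger than half of its median shift (3.5 kcal/mol against 4.1 kcal/mol): in eight of ten counted steps the barrier shifts the same way, by -6.8 kcal/mol at one end and -0.6 kcal/mol at the other.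

Worked through for this step, 39.3 kcal/mol less 4.1 kcal/mol equals 35.2 kcal/mol; computed in the conductor-like model of acetonitrile, the barrier is 40.2 kcal/mol, and that leaves 5.0 kcal/mol, outside the margin; without the 4.1 kcal/mol of the rule the gap is 0.9 kcal/mol, the smaller of the two: here the 4.1 kcal/mol takes the estimate further off.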